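Put yourself where the forecaster stood. It could see the structures, the bonds that change, the level, the medium and the question; it could see no number from the calculation. Here is the step: `CC(=O)c1cc[c:4]([C:3]([N-:7][O:8][C:2](C)=O)=[O:5])cc1>>C[C:2](=O)[O-:8].CC(=O)c1cc[c:4]([N:7]=[C:3]=[O:5])cc1`. The step drawn here, read from left to right, is a Lossen rearrangement of an O-acyl hydroxamate anion to an isocyanate and a carboxylate ion.

Read the left side with me. N7 carries the formal negative charge and has two neighbours, C3 and O8. C3 is the carbonyl carbon with O5 on it, and it is joined to the ring at C4. O8 bears the acetyl group around C2, and a second acetyl group stands on the ring, para to C4. What must happen? Three bonds are at stake: C4-N7 forms, C4-C3 breaks and N7-O8 breaks. C3-N7 rises to a double bond, and the right side shows the carboxylate ion and the aryl isocyanate.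

What would a chemist with only these drawings make of them? The forecaster reasoned that the lone pair on N7 would push acetate off. It pictured C4 sliding from C3 onto N7 during that same departure. How high should that climb be? The forecaster argued that acetate should be a good leaving group, and that this should ease the climb. It thought that the acetyl group on the ring should withdraw electron density from the migrating carbon, and that this should slow the migration. The two effects were expected to pull in opposite directions, and the forecaster judged the barrier from that balance. What of the transition state? The forecaster reasoned that N7-O8 should already be much stretched there, since the loss of acetate would be the driving event. C4-N7 was expected to be only partly made. The forecaster concluded that the transition state should be central.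

Now you can open the calculation. How high is the climb? Energies are given in enthalpy at ωB97M-V/def2-TZVP//B3LYP-D3(BJ)/ma-def2-SVP (with p functions on hydrogen) in a conductor-like polarizable continuum model of water, unless something else is named, and a barrier is counted from the reactant at its lowest located minimum; the geometries were optimised in that medium too. On the geometries optimised at B3LYP-D3(BJ)/ma-def2-SVP (with p functions on hydrogen), the saddle point's and those of the minima on both sides, the barrier in enthalpy above the reactant at its lowest located minimum in a conductor-like polarizable continuum model of water comes to 25.6 kcal/mol at B3LYP-D3(BJ)/ma-def2-SVP (with p functions on hydrogen), 23.1 kcal/mol at B3LYP-D3(BJ)/def2-TZVP, 30.7 kcal/mol at M06-2X/def2-TZVP, 28.0 kcal/mol at ωB97X-D/def2-TZVP and 29.2 kcal/mol at ωB97M-V/def2-TZVP. The blind forecast of 23.0 kcal/mol for the barrier in enthalpy above the reactant at its lowest located minimum at ωB97M-V/def2-TZVP//B3LYP-D3(BJ)/ma-def2-SVP (with p functions on hydrogen) in a conductor-like polarizable continuum model of water was 6.2 kcal/mol too low.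

What does the continuum do to the climb? Going from the gas phase to a conductor-like polarizable continuum model of water at B3LYP-D3(BJ)/ma-def2-SVP (with p functions on hydrogen), both on the geometries optimised in a conductor-like polarizable continuum model of water, in electronic energy, lowers the barrier, counted from the reactant at its lowest located minimum, by 4.9 kcal/mol. And the two ends of the step? Between them lies a reaction energy in enthalpy between the separate, relaxed molecules of the two sides at ωB97M-V/def2-TZVP//B3LYP-D3(BJ)/ma-def2-SVP (with p functions on hydrogen) in a conductor-like polarizable continuum model of water that comes to -27.4 kcal/mol.

Turn now to the geometry, and take the leaving bond. You start from N7-O8 measuring 1.44 Å at the reactant end of the path and reach N7-O8 measuring 2.15 Å at the transition state. The forecast of 1.95 Å for N7-O8 was 0.20 Å too short.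

Next comes the new bond: the path closes on C4-N7 measuring 1.39 Å at the product end of the path and passes through C4-N7 measuring 1.91 Å at the transition state. The forecast of 2.00 Å for C4-N7 was 0.09 Å too long, which counts as a hit.

The remaining bond, the one the ring leaves, has C4-C3 measuring 1.52 Å at the reactant end of the path and then C4-C3 measuring 1.63 Å at the transition state.

Charges and bond orders come next, and bond orders are Wiberg bond orders in the IAO basis and charges are IAO charges, at B3LYP-D3(BJ)/ma-def2-SVP (with p functions on hydrogen). What happens on the two ends of the breaking bond? Look at the leaving oxygen, with a charge of -0.27 e on O8 at the reactant end of the path and then a charge of -0.58 e on O8 at the transition state. Beside it stands the nitrogen, with a charge of -0.38 e on N7 at the reactant end of the path and then a charge of -0.30 e on N7 at the transition state.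

What of the bonds themselves? The three drawn as changing stand at N7-O8 with a bond order of 0.25, C4-N7 with a bond order of 0.37 and C4-C3 with a bond order of 0.64. Around C3 you find C3-N7 with a bond order of 1.67 and C3-O5 with a bond order of 1.59, and the departing group shows C2-O8 with a bond order of 1.39.

How far along is each of the three? N7-O8 stands at 72% of its change in bond order, while C4-N7 stands at 34% of its change in bond order and C4-C3 stands at 35% of its change in bond order. On average the three forming and breaking bonds stand at 47% of their change in bond order, alongside a synchronicity of 0.73 at the transition state. At the transition state, N7-O8 is further along than C4-N7, and along the path N7-O8 changes before C4-C3. The path runs in one stage. The blind forecast that the transition state would be central holds: the saddle point is central.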